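The nitrone `C1CC1[N+:2](=[CH2:6])[O-:4]` has a cyclopropyl group on its nitrogen N2, which also bears the oxygen O4 and the methylene end C6. The imine `FC(F)(F)[N:5]=[CH2:3]` has a trifluoromethyl group on its nitrogen N5, and its other end, C3, is a methylene carbon with two hydrogens. The product as drawn is `FC(F)(F)[N:5]1[O:4][N:2](C2CC2)[CH2:6][CH2:3]1`.

As drawn, from left to right, this step is a 1,3-dipolar cycloaddition of a nitrone to an imine.

This way round is one of two ways in which these two partners could add; calculation alone does not settle which way such partners take in an experiment.

Two bonds form: C6-C3 joins the two methylene ends, and O4-N5 joins the nitrone oxygen to the imine nitrogen. C6-N2 drops to a single bond, and C3-N5 drops to a single bond. In the nitrone, N2 carries a formal positive charge and O4 a formal negative charge; the product as drawn carries no formal charges. The product is a ring of five atoms with O4 between N2 and N5. At the saddle point the reacting atoms form a ring of five atoms, and the shape is endo: the trifluoromethyl group on N5 points to the side of N2.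

Barriers are heights above the separated molecules; the structures are the gas-phase ones throughout, and a solvent model is laid on them in single-point calculations; one level serves throughout, B3LYP-D3(BJ)/def2-SVP, and the energies are electronic.

This step's barrier is 8.7 kcal/mol in the gas phase and 6.6 kcal/mol in a conductor-like polarizable continuum model of acetonitrile, and the shift is -2.1 kcal/mol.

Across the 63 steps counted in this class, the same change of medium shifts the barrier by +3.7 kcal/mol in the median, and by +2.4 kcal/mol to +4.8 kcal/mol in eight of ten; this step does not belong to those counted and lies below that span; most steps with a note of their own were left out of such counts, and so was this one.

With a further step of the class in view, add 3.7 kcal/mol to its barrier in the gas phase to estimate the one in the conductor-like model of acetonitrile; that estimate has a margin of 1.3 kcal/mol, the span's greatest distance from the median; what the margin covers is the shift's spread among the counted steps, not a model's error.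

Worked through for this step, 8.7 kcal/mol plus 3.7 kcal/mol equals 12.4 kcal/mol; in the conductor-like model of acetonitrile the calculation finds 6.6 kcal/mol, so that 5.8 kcal/mol lies between the two, outside the margin; had nothing been added, only 2.1 kcal/mol would lie between the two: this step is served better without the rule.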